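Take the reacting atoms and see what sits on them in `Cl[C:2](CCC/[CH:6]=[CH:5]/[CH:4]=[CH2:9])=[CH2:8]>>Cl[C@@:2]12CCC[C@H:6]1[CH:5]=[CH:4][CH2:9][CH2:8]2`. C2 carries a chlorine and a chain of three methylene groups, and it is double-bonded to the methylene end C8. That chain ends at C6, which belongs to a four-carbon unit of alternating double bonds running C6, C5, C4, C9, with C9 as another methylene end. What must change? The bonds C9-C8 and C6-C2 form, C4-C5 rises to a double bond, and C2-C8, C4-C9 and C5-C6 drop to single bonds. The drawn product has a six-membered ring fused to a five-membered ring, with the chlorine on C2 and a hydrogen on C6 at the fusion.

The step drawn here, read from left to right, is an intramolecular Diels-Alder reaction. The transition state here is trans.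

How high should the climb be? The forecaster reasoned that the chlorine would activate the alkene only weakly. The forecaster expected a cost from forming a quaternary carbon at C2. It reasoned that the three-carbon tether would twist the diene away from an ideal parallel approach. The forecaster thought the trans arrangement would still pay for closing the five-membered ring while the six-membered ring was forming. And the overall energy? The forecaster expected the step to run downhill, since two pi bonds would be traded for two new single bonds. It reasoned that the trans-fused product and the chlorinated quaternary carbon would give back only part of that gain.

Now to the calculation. Here the level is ωB97M-V/def2-TZVP//B3LYP-D3(BJ)/def2-SVP in the gas phase, energies are told in electronic energy and a barrier is measured from the reactant at its lowest located minimum, save where something else is named. The saddle point stands at a barrier of 28.4 kcal/mol above the reactant at its lowest located minimum, in electronic energy at ωB97M-V/def2-TZVP//B3LYP-D3(BJ)/def2-SVP in the gas phase. The blind forecast of 28.0 kcal/mol for the barrier in electronic energy above the reactant at its lowest located minimum at ωB97M-V/def2-TZVP//B3LYP-D3(BJ)/def2-SVP in the gas phase proved 0.4 kcal/mol too low, which counts as a hit.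

What happens if you keep the geometries and change the method? On the geometries optimised at B3LYP-D3(BJ)/def2-SVP, the saddle point's and those of the minima on both sides, the barrier in electronic energy above the reactant at its lowest located minimum in the gas phase comes to 23.4 kcal/mol at B3LYP-D3(BJ)/def2-SVP, 23.5 kcal/mol at B3LYP-D3(BJ)/6-31G(d), 30.8 kcal/mol at ωB97X-D/def2-TZVP and 28.4 kcal/mol at ωB97M-V/def2-TZVP. Take the two shifts one at a time, beginning with the smaller basis set. With B3LYP-D3(BJ)/def2-SVP as the reference, B3LYP-D3(BJ)/6-31G(d)//B3LYP-D3(BJ)/def2-SVP moves the barrier, counted from the reactant at its lowest located minimum, by no more than 0.1 kcal/mol, in electronic energy in the gas phase: the two values count as about the same. Now a different functional and basis set. With B3LYP-D3(BJ)/def2-SVP as the reference, ωB97X-D/def2-TZVP//B3LYP-D3(BJ)/def2-SVP gives a barrier, counted from the reactant at its lowest located minimum, that is 7.4 kcal/mol higher, in electronic energy in the gas phase.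

Where does the step lead? The path ends at a reaction energy of -39.7 kcal/mol between the minima at the two ends of the path, in electronic energy at ωB97M-V/def2-TZVP//B3LYP-D3(BJ)/def2-SVP in the gas phase. The same two minima show a reaction energy of -36.1 kcal/mol between the minima at the two ends of the path, in electronic energy at B3LYP-D3(BJ)/def2-SVP in the gas phase. The step also has a reaction energy of -36.1 kcal/mol between the reactant and the product, each at its lowest located minimum, in electronic energy at ωB97M-V/def2-TZVP//B3LYP-D3(BJ)/def2-SVP in the gas phase. The blind forecast of -38.0 kcal/mol for the reaction energy in electronic energy between the reactant and the product, each at its lowest located minimum at ωB97M-V/def2-TZVP//B3LYP-D3(BJ)/def2-SVP in the gas phase proved 1.9 kcal/mol too low, which counts as a hit.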